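At the reactant end of the path, before any bond has started to change, two molecules share no bond, and the step as drawn is `CS[CH:8]=[C:3]=O.CC(C)[CH:7]=[O:1]>>CS[C@H:8]1[C:3](=O)[O:1][C@H:7]1C(C)C`. As drawn, from left to right, this step is a [2+2] cycloaddition of a ketene with a carbonyl compound to a beta-lactone.

The ketene is `CS[CH:8]=[C:3]=O`. Its two cumulated double bonds run from C8 to C3 and from C3 to an oxygen that carries no label. C8 bears one hydrogen and a methylthio group, whose sulfur is joined directly to C8 and carries the methyl group. C3 bears no hydrogen and no substituent: its two neighbours are C8 and the unlabelled oxygen. The carbonyl compound is `CC(C)[CH:7]=[O:1]`, an aldehyde. Its double bond joins C7 to O1. C7 bears one hydrogen and an isopropyl group, attached through the branching carbon that holds two methyl groups. O1 has no neighbour besides C7.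

Four atoms take part in the bond changes, two from each molecule: C8 and C3 of the ketene, C7 and O1 of the aldehyde. Two bonds form, and both run between the two molecules. C8-C7 forms between the carbon that bears sulfur and the carbon that bears the isopropyl group, so the two substituted carbons become neighbours. C3-O1 forms between the carbon that bears the unlabelled oxygen and the aldehyde oxygen. Two further bonds change within the molecules: C8-C3 drops to a single bond, and C7-O1 drops to a single bond. The unlabelled oxygen stays a carbonyl oxygen on C3.

The product is `CS[C@H:8]1[C:3](=O)[O:1][C@H:7]1C(C)C`, and it holds every atom of the two molecules. Its drawn structure contains a four-membered ring. Around that ring the atoms run C8, C3, O1, C7 and back to C8. C3 with its carbonyl oxygen and O1 make up an ester group inside the ring. The methylthio group stands on C8, next to the carbonyl carbon C3, and the isopropyl group stands on C7, next to O1. Each of these two carbons keeps its hydrogen, and each is drawn as a stereocentre with its configuration marked in the product.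

A bond's progress is the share made of its change in Wiberg bond order from end to end of the path; the energies, electronic, in the gas phase, at B3LYP-D3(BJ)/def2-SVP, count from the complex of the two partners. 22.2 kcal/mol is the barrier, -26.2 kcal/mol the reaction energy. At the saddle point C8-C7 measures 2.43 Å (bond order 0.22) and C3-O1 measures 1.75 Å (bond order 0.46). At the saddle point the two forming bonds have come 33% of their way on the mean; its class, 342 steps computed alike, has a median of 34%, with eight of ten from 29% to 41%: this step lies inside that span. Of these steps the half with a reaction energy of -30.7 kcal/mol or under has its saddle points at a median of 32%, the other half at 36%: 4 points apart, the more downhill half the less far along, but step by step the tie is weak (a correlation of +0.33 between reaction energy and progress; under +0.50): in this class the two halves do not part clearly; this step is of the less downhill half. Over 87 classes computed alike the classes' saddle points lie at a median of 27% in the most downhill third of the classes, by their median reaction energies (-107.9 kcal/mol to -31.5 kcal/mol), of 39% in the middle third and of 51% in the third at the uphill end (-9.5 kcal/mol to +39.7 kcal/mol); this step's class, at -30.7 kcal/mol, stands in the middle third; for related steps textbooks know this direction, the more downhill the earlier the saddle point, as the Hammond postulate. In this step's class the bonds have come within 7 points of the class's median in eight of ten or more of the steps: so much to allow for on a next step of the class.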